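The question is how high the barrier of the reaction `C[C:8](c1cn(-c2cccc(c2)C(=O)/C=C/c2ccc(OC)c(O)c2)nn1)=[CH2:9].[N:2](C)(C)[CH2:1]>>c1cc(C(/C=C/c2ccc(c(O)c2)OC)=O)cc(c1)-n1nnc(c1)[C:8](C)[CH2:9][CH2:1][N:2](C)C` stands and how long the new bond is at the transition state.

The forecaster saw only the structures and the bonds that change, and it saw no number of the calculation. The drawing shows that C8 bears a methyl group and is joined to a triazole ring. C9 is the methylene end of that alkene, and a nitrogen of the triazole carries a benzene ring with a ketone. The dimethylaminomethyl radical has its unpaired electron on C1, next to N2. C9-C1 forms, C9-C8 drops to a single bond and the unpaired electron sits on C8 in the product. As drawn, the step is an attack of a carbon radical on the methylene carbon of a vinyl arene.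

The forecaster reasoned that the lone pair on N2 should make this radical less reactive than a simple alkyl radical, but that it should also be strongly nucleophilic. It pictured the triazole as electron-poor and the alkene as a moderately good acceptor. The forecaster expected polar charge transfer to lower the barrier somewhat. It thought the alkene only mildly activated because no carbonyl or cyano group stood directly on it. The forecaster assumed that counting from the bound partners would add the lost dispersion and polar contacts. It expected the tighter arrangement at the transition state to add an entropy penalty as well. The forecaster expected a clearly exothermic step and therefore an early transition state. It reasoned that such a transition state should leave C9-C1 long.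

The origin of both geometries and energies is OrbMol v2 (a neural network potential). Throughout, numbers mean gas-phase free energy (1 atm, 298 K, low modes after Grimme), measured from the complex of the two partners.

The calculation yields a barrier of 6.8 kcal/mol. The blind forecast of 9.0 kcal/mol for the barrier lies 2.2 kcal/mol over the calculated value. For the step as a whole the computation finds a -18.1 kcal/mol reaction energy, between the minima at either end. Just one starting arrangement and conformer of the partners was followed.

Geometry comes next, with C9-C8 measuring 1.33 Å at the path's start and an N2-C1 distance of 1.37 Å at the reactant end. The other side of this step shows a C9-C8 length of 1.49 Å at the end of the path, an N2-C1 distance of 1.45 Å at the path's end and a C9-C1 distance of 1.55 Å at the product end. The structure in between shows C9-C8 measuring 1.36 Å at the saddle point, an N2-C1 distance of 1.37 Å at the saddle point and a C9-C1 distance of 2.29 Å in the transition state. The forecast of 2.33 Å for C9-C1 is 0.04 Å longer than the calculated value. The potential imitates ωB97M-V in def2-TZVPD.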